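`CO[C@H:9]1[CH:3]=[C:1](C(=O)N(C)C)[C:7]1=O`

What sits on the reacting atoms? The reactant has a four-membered ring made of C9, C3, C1 and C7. C9 carries a methoxy group and one hydrogen, and it is the only stereocentre of the ring. C3 carries one hydrogen and shares the ring double bond with C1. C1 bears the dimethylamide group through that group's carbonyl carbon. C7 is the ring carbonyl carbon, joined to C1 and to C9.

What does the drawing ask of these atoms? The step as drawn is `CO[C@H:9]1[CH:3]=[C:1](C(=O)N(C)C)[C:7]1=O>>CO/[CH:9]=[CH:3]/[C:1](C(=O)N(C)C)=[C:7]=O`. On the right the ring is gone: the four atoms form an open chain, with C7 at one end holding its oxygen by a double bond and C9 at the other end holding the methoxy group. The methoxy group and C1 stand trans across the double bond between C9 and C3. C7-C9 breaks. C7-C1 rises to a double bond, C3-C9 rises to a double bond, and C1-C3 drops to a single bond. The step drawn here, read from left to right, is an electrocyclic ring opening of a cyclobutenone to a vinylketene.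

What might one look for from these structures? The forecaster reasoned that the breaking of C7-C9 and the shift of the pi electrons across C9, C3, C1 and C7 would come in one motion. The forecaster expected the methoxy group on C9 to rotate outward, away from the developing ketene. The forecaster reasoned that the oxygen lone pair could feed into the antibonding orbital of the breaking bond and would lower the barrier. The forecaster thought the four-membered ring would supply the drive for opening. The forecaster inferred a height for the barrier from the ring and the rotating methoxy group. The forecaster pictured a single smooth stage with no intermediate. The forecaster expected a transition state midway along the bond changes.

Energies now enter. From here on, energies are given in electronic energy at B3LYP-D3(BJ)/def2-SVP in the gas phase, unless something else is named, and a barrier is counted from the minimum at the reactant end of the path. By bond order is meant the Wiberg bond order in the IAO basis.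

Which atoms deserve attention along the path? The bond to watch is the one that is lost, C7-C9. 1% into the stretch of the path in which the bonds change, the electronic energy at B3LYP-D3(BJ)/def2-SVP in the gas phase stands at 6.4 kcal/mol above the minimum at the reactant end of the path; C7-C9 is 1.63 Å long (bond order 0.84).

Where on the path does the summit lie? The transition state comes at 52% of the stretch of the path in which the bonds change. On that position, the blind forecast that the transition state would be central holds: judged by how far the bond changes have come, the transition state is central.

How high is that summit? The calculation assigns it a barrier in electronic energy above the minimum at the reactant end of the path at B3LYP-D3(BJ)/def2-SVP in the gas phase that comes to 19.8 kcal/mol. Beside it stands a barrier in electronic energy above the minimum at the reactant end of the path at ωB97M-V/def2-TZVP//B3LYP-D3(BJ)/def2-SVP in the gas phase that comes to 22.9 kcal/mol. The blind forecast of 24.0 kcal/mol for the barrier in electronic energy above the minimum at the reactant end of the path at B3LYP-D3(BJ)/def2-SVP in the gas phase lies 4.2 kcal/mol over the calculated value.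

What remains of the bond between C7 and C9 on the far side of the summit? Its length and its bond order are the things to look at. 95% into the stretch of the path in which the bonds change, the electronic energy at B3LYP-D3(BJ)/def2-SVP in the gas phase stands at 6.7 kcal/mol above the minimum at the reactant end of the path; C7-C9 is 2.47 Å long (bond order 0.09). The point at 95% of that stretch is not the path's end: its energy stands 15.4 kcal/mol above the minimum at the product end of the path. For the whole step the calculation finds a reaction energy of -8.7 kcal/mol in electronic energy between the minima at the two ends of the path at B3LYP-D3(BJ)/def2-SVP in the gas phase.

How many stages does the path have? The blind forecast that the path would run in one stage holds: the path has a single stage.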